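On seeing `c1[n+]([O-])c2ccc[c:4](c2c(c1)[N+](=O)[O-])[Cl:5].n1[n-:2]ccc1>>c1[n+]([O-])c2ccc[c:4](-[n:2]3cccn3)c2c([N+]([O-])=O)c1.[Cl-:5]`, the forecaster reasoned that the ring should be strongly electron-poor and that chloride should be a good leaving group. The change drawn is an attack of an anion on an aromatic carbon that carries a halogen. In the drawn structures the substrate bears Cl5 on C4, and the pyrazolide offers its anionic nitrogen N2. C4-N2 forms and C4-Cl5 breaks. Two things remain to be reasoned toward: the barrier and the lengths of these two bonds at the saddle point.

How high should the barrier be? The forecaster reasoned that attack at C4 should push negative charge into the ring. It thought that this charge could reach the positively charged ring nitrogen. The forecaster judged that the nitro group should help mainly by induction and field effects. On the other side, the pyrazolide was thought to be a stabilized, delocalized anion. The forecaster reasoned that this anion should bind well to the ring before any bond changes. The barrier it guessed rested on these thoughts.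

How should the transition state look? The forecaster pictured a single transition state with the ring carbon close to tetrahedral. C4-N2 should be substantially formed there, though longer than in the product. C4-Cl5 should be clearly stretched from its length in the reactant.

Now the calculation. The source of both energies and geometries is OrbMol v2 (a neural network potential). The zero is the complex of both partners, in gas-phase electronic energy, unless said otherwise.

How high is the barrier, then? The climb to the saddle point comes out as a barrier that comes to 12.2 kcal/mol. The blind forecast of 13.0 kcal/mol for the barrier lies 0.8 kcal/mol over the calculated value. The step as a whole has a reaction energy that comes to -37.9 kcal/mol from the first minimum to the last, with the products still together as one complex. The path was traced from a single initial conformer.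

How far have the two bonds changed at the saddle point? Bond orders (Wiberg) and charges were taken from GFN2-xTB. The calculation yields a bond order of 0.36 for C4-N2 at the transition state beside a bond order of 0.93 for C4-Cl5. As for the two partners, the substrate has taken up charge at the transition state, and the pyrazolide has given up charge at the transition state.

What are the lengths? On the nitrogen side, the optimised structures have C4-N2 at 1.41 Å at the path's product end, against C4-N2 measuring 2.02 Å at the saddle point. The guess of 1.87 Å for C4-N2 is 0.15 Å shorter than the calculated value.

On the chlorine side, the computed structures have C4-Cl5 measuring 1.73 Å in the path's first minimum, against C4-Cl5 measuring 1.77 Å at the saddle. The forecast of 2.05 Å for C4-Cl5 is 0.28 Å longer than the calculated value. The potential was fitted to ωB97M-V in def2-TZVPD. One shift fitted to DFT on steps of this kind lowered the energy of the saddle point by three tenths of a kcal/mol.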